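The forecaster thought of a ring closure in one go as soon as it saw the two structures. I follow that thread and take each point in turn.

What do I have? Partner A is `[CH2:1]=[C:7](/[CH:5]=[CH:3]/OC(C)=O)OC`, which bears C1, C3, C5 and C7, and partner B is `[CH2:4]=[CH2:2]`, which bears C2 and C4. The whole step is `CO[C:7](=[CH2:1])/[CH:5]=[CH:3]/OC(C)=O.[CH2:4]=[CH2:2]>>CO[C:7]1=[CH:5][C@@H:3](OC(C)=O)[CH2:2][CH2:4][CH2:1]1`. I read the drawing. C1 is joined to C7, C7 to C5, C5 to C3. A methoxy group stands on C7. An acetoxy group stands on C3. C1 is a plain methylene end. C2 and C4 are both methylene ends as well. C1-C4 forms. C3-C2 forms. C7-C5 rises to a double bond. C1-C7 drops to a single bond. C5-C3 drops to a single bond. C4-C2 drops to a single bond. The product has a ring of six atoms.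

Now the forecast on the barrier. The forecaster reasoned that two oxygen groups make the four-carbon unit rich in electrons. It reasoned that the small alkene has no accepting group, so the orbital match should be poor. It also expected a cost for bringing the four-carbon unit into the shape needed for ring closure. Bringing two molecules into one should cost entropy as well, the forecaster argued. Its guess for the climb was built on these costs.

Next the forecast on the lengths. The forecaster thought that the oxygen groups push frontier density toward C1. It pictured C3 as the busier terminus, the one with the ester oxygen on it. The new bond at C1 should then be the shorter one at the saddle point, and the new bond at C3 should be the longer one. The forecaster expected the difference to stay limited, since it judged that the symmetric alkene would bring no polarization of its own.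

Then the forecast on position. The forecaster judged that both distances would lie between long contacts and finished bonds. It concluded that the transition state would be central.

That is the forecast. I move on to the calculation, geometry to begin with. The optimised saddle point has C1-C4 measuring 2.21 Å at the transition state. On this distance, the forecast of 2.15 Å for C1-C4 was 0.06 Å too short, which counts as a hit. I commit to that and go to the other new bond. The same structure shows C3-C2 measuring 2.25 Å. The forecast of 2.35 Å for C3-C2 was 0.10 Å too long, which counts as a hit.

I want the two set side by side. In the calculation, C1-C4 at the transition state, 2.21 Å, is shorter than C3-C2, 2.25 Å. The vibration that carries the system over the top is a single imaginary frequency of 536i cm-1. Within that motion, C1-C4 makes up 55% of the stretching of the two forming bonds in the imaginary mode.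

How high is the climb? I need a convention for the energies: the level is ωB97M-V/def2-TZVP//B3LYP-D3(BJ)/def2-SVP in the gas phase and the energies are given in free energy (low modes after Grimme, 1 M), unless something else is named; a barrier is counted from the separated molecules. I look at the pieces of the climb. Bending the molecules into shape has a price, and the electronic distortion energy of partner A at B3LYP-D3(BJ)/def2-SVP in the gas phase, 20.1 kcal/mol, is larger than that of partner B, 8.1 kcal/mol. Against that stands an electronic interaction energy of -11.1 kcal/mol between the two distorted partners at the transition state at B3LYP-D3(BJ)/def2-SVP in the gas phase. The orbitals belong here too: the gap from the HOMO of partner A to the LUMO of partner B at B3LYP-D3(BJ)/def2-SVP, 6.1 eV, is smaller than the gap from the HOMO of partner B to the LUMO of partner A at B3LYP-D3(BJ)/def2-SVP, 6.6 eV. The step as a whole has a reaction energy of -33.8 kcal/mol in free energy (low modes after Grimme, 1 M) between the separate, relaxed molecules of the two sides at ωB97M-V/def2-TZVP//B3LYP-D3(BJ)/def2-SVP in the gas phase. Now the number I was after. The computed path goes over a barrier in free energy (low modes after Grimme, 1 M) above the separated molecules at ωB97M-V/def2-TZVP//B3LYP-D3(BJ)/def2-SVP in the gas phase that comes to 35.5 kcal/mol. For that height, the blind forecast of 33.0 kcal/mol for the barrier in free energy (low modes after Grimme, 1 M) above the separated molecules at ωB97M-V/def2-TZVP//B3LYP-D3(BJ)/def2-SVP in the gas phase was 2.5 kcal/mol too low.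

One question is left. How far along is the saddle point? I need bond orders for that, and the bond orders are of Wiberg's kind, in the IAO basis and the charges are IAO charges, at B3LYP-D3(BJ)/def2-SVP. At C1, C1-C4 has made 38% of its change in bond order at the transition state. At C3, C3-C2 has made 34% of its change in bond order. Over both, on average the two forming bonds stand at 36% of their change in bond order. As to where the saddle point lies on the path, the blind forecast that the transition state would be central does not hold: the saddle point is early.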